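`Cl[C:8]1=[CH:7][CH:2]=[CH:5]C1.C1COC([CH:4]=[O:1])O1>>Cl[C@:8]12C[C@H:5]([CH:2]=[CH:7]1)[O:1][C@@H:4]2C1OCCO1`

`Cl[C:8]1=[CH:7][CH:2]=[CH:5]C1.c1coc([CH:4]=[O:1])n1>>Cl[C@@:8]12C[C@@H:5]([CH:2]=[CH:7]1)[O:1][C@H:4]2c1ncco1`

One class holds both reactions shown: taken from left to right as drawn, either one is a hetero-Diels-Alder reaction of a diene with a heterodienophile.

The single change between the two structures is the ring on the aldehyde: the 1,3-dioxolan-2-yl member carries a saturated five-membered ring with two oxygens, bound through the carbon that stands between them, and the oxazol-2-yl member carries a five-membered ring with one oxygen and one nitrogen, bound through the carbon that stands between those two. On the left-hand side of each member stand two molecules. One is a chlorocyclopentadiene, with chlorine on C8, double bonds C8-C7 and C2-C5, and a methylene carbon joining C5 to C8. The other is the aldehyde, with its double bond C4-O1. On the right-hand side stands one bridged bicycle: a six-membered ring of C8, C7, C2, C5, O1 and C4, spanned by that methylene carbon. In both members, two bonds form, C8-C4 and C5-O1. C8-C7, C2-C5 and C4-O1 each drop to a single bond, and C7-C2 rises to a double bond. The changed group stands directly on C4 on both sides: on the left-hand side on the aldehyde carbon, on the right-hand side on a ring carbon bound to C8 and O1, so it sits on an atom whose bonds change.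

Right-hand side less left-hand side, taken between the separate, relaxed molecules of the two sides: that is either member's reaction energy; the four reaction energies are electronic energies, computed for the gas phase; reactants and products keep the structures optimised at B3LYP-D3(BJ)/def2-SVP, at whichever level their energy is computed; reaction energies are ranked with their signs, the more negative being the lower, and not ranked at 1.0 kcal/mol or less apart.

For the reaction energy at B3LYP-D3(BJ)/def2-SVP the calculation returns -15.7 kcal/mol for the 1,3-dioxolan-2-yl member and -8.3 kcal/mol for the oxazol-2-yl member: a difference of 7.4 kcal/mol, and the 1,3-dioxolan-2-yl member lies lower.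

The reaction energies at ωB97M-V/def2-TZVP are -17.0 kcal/mol (the 1,3-dioxolan-2-yl member) and -12.4 kcal/mol (the oxazol-2-yl member); the difference comes to 4.6 kcal/mol, and the lower value belongs to the 1,3-dioxolan-2-yl member.

Run the oxazol-2-yl member's reaction forwards and the 1,3-dioxolan-2-yl member's backwards, on paper: the energy of that exchange is the oxazol-2-yl member's reaction energy less the 1,3-dioxolan-2-yl member's.

The shifts from B3LYP-D3(BJ)/def2-SVP to ωB97M-V/def2-TZVP are -1.3 kcal/mol (the 1,3-dioxolan-2-yl member) and -4.1 kcal/mol (the oxazol-2-yl member); the difference between the two changes by 2.8 kcal/mol, from +7.4 kcal/mol to +4.6 kcal/mol.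

Within the class (1,499 counted pairs from 1,358 reactions), one reaction energy shifts by 1.3 kcal/mol and a pair's difference by 0.5 kcal/mol (median sizes); in eight pairs out of ten the difference changes by 1.3 kcal/mol at most; a lower member can be named at B3LYP-D3(BJ)/def2-SVP in 1,075 pairs: at ωB97M-V/def2-TZVP the same member is lower in 960, the other in 2, and the call is too close in 113; this pair was itself counted for the class.

Looking ahead to the next pair of this class, take the difference at ωB97M-V/def2-TZVP to be its value at B3LYP-D3(BJ)/def2-SVP: within 1.3 kcal/mol of that value eight times out of ten; of the 1,075 ranked pairs the ranking survives in 960; a difference changes by 0.5 kcal/mol in the median, a reaction energy on its own shifts by 1.3 kcal/mol: at least twice as much; the counts compare one setting with the other and give no verdict on either level.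

For this pair the rule is off by 2.8 kcal/mol, a miss outside the 1.3 kcal/mol that covers eight pairs in ten; the 1,3-dioxolan-2-yl member stays the lower member, at B3LYP-D3(BJ)/def2-SVP and at ωB97M-V/def2-TZVP.

How often such an estimate holds was counted on some computed cases of the class; for further cases it may hold less often.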